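`Br[C:6]#[N+:9][O-:8].COC(=O)[C:7]1=[CH:1]CCC1=O>>COC(=O)[C@@:7]12C(=O)CC[C@@H:1]1[O:8][N:9]=[C:6]2Br`

`Br[C:6]#[N+:9][O-:8].C[C:7]1=[CH:1]CCC1=O>>C[C@@:7]12C(=O)CC[C@@H:1]1[O:8][N:9]=[C:6]2Br`

The two reactions shown share their class: either one, taken from left to right as drawn, is a 1,3-dipolar cycloaddition of a nitrile oxide to an alkene.

The two reactions differ at one position, C7, which bears a methoxycarbonyl group in the methoxycarbonyl member and a methyl group in the methyl member. The left-hand side of each reaction holds two separate molecules. One is the nitrile oxide, a chain of C6, N9 and O8 with bromine on C6 and formal charges on N9 and O8. The other is a five-membered ring ketone with a double bond between C7 and C1, where C7 is bonded to the carbonyl carbon of the ring. The right-hand side of each is a single molecule of two fused five-membered rings, which share C7-C1; the new ring consists of C7, C6, N9, O8 and C1. It has two bonds absent from the left-hand side, C6-C7 and O8-C1. No drawn bond is lost. C7-C1 drops to a single bond, C6-N9 is triple on the left-hand side and double on the right-hand side, and the formal charges are gone. The changed group stands directly on C7 on both sides: on a carbon of the double bond on the left-hand side, and on a ring-fusion carbon bonded to C6 and C1 on the right-hand side.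

What is compared throughout is the electronic reaction energy at B3LYP-D3(BJ)/def2-SVP; the structures of reactants and products were optimised once, in the gas phase, and both media use them; one definition serves both members: right-hand side less left-hand side, taken between the separate, relaxed molecules of the two sides; lower means more negative or less positive, and a lower member is named only where the two differ by more than 1.0 kcal/mol.

In the gas phase, -45.1 kcal/mol is computed as the reaction energy of the methoxycarbonyl member, -45.2 kcal/mol as that of the methyl member; the two differ by 0.1 kcal/mol: too close to call.

Taken in a conductor-like polarizable continuum model of toluene, the reaction energy is -43.8 kcal/mol in the methoxycarbonyl member's case and -45.2 kcal/mol in the methyl member's; the two differ by 1.4 kcal/mol, with the methyl member the lower.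

The difference, the methyl member's reaction energy less the methoxycarbonyl member's, is what a formal exchange would cost or give: the methyl member's reaction forwards together with the methoxycarbonyl member's backwards.

As the medium changes, the methoxycarbonyl member's reaction energy shifts by +1.3 kcal/mol, the methyl member's by 0.0 kcal/mol: the difference goes from -0.1 kcal/mol to -1.4 kcal/mol, a change of 1.3 kcal/mol.

In this class, where 865 pairs of 961 reactions are counted, a pair's difference changes by a median of 0.3 kcal/mol, against 0.4 kcal/mol for a reaction energy alone, both as sizes; in eight pairs out of ten the change is 0.7 kcal/mol or less; a lower member can be named in the gas phase in 624 pairs: in the conductor-like model of toluene the same member is lower in 589, the other in none, and the call is too close in 35; this pair is one of the pairs counted for the class.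

For a pair of the class that was not counted, take the difference in the conductor-like model of toluene to be its value in the gas phase: within 0.7 kcal/mol of that value eight times out of ten; the lower member stays the lower in 589 of 624 pairs that can be ranked; a difference changes by 0.3 kcal/mol in the median, a reaction energy on its own shifts by 0.4 kcal/mol: more, though not twice as much; what is measured is the change of medium, not the error of the continuum model.

In this pair the difference changes by 1.3 kcal/mol, outside the rule's 0.7 kcal/mol; in the gas phase no lower member can be named, while in the conductor-like model of toluene the methyl member lies lower.

How often such an estimate holds was counted on some computed cases of the class; for further cases it may hold less often.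

With the geometries unchanged, a better level, ωB97M-V/def2-TZVP, gives gas-phase reaction energies of -51.8 kcal/mol for the methoxycarbonyl member and -52.5 kcal/mol for the methyl member.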